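Which bonds have to change in `CC(C)(C)[S@@:6](=[O:9])[S:2][CH2:4]c1ccccc1>>CC(C)(C)[S:6][OH:9].c1ccc([CH:4]=[S:2])cc1`? H4-O9 has to form, and H4-C4 and S2-S6 have to break. C4-S2 rises to a double bond. S6-O9 drops to a single bond. One molecule stands on the left of the drawing and two on the right, `CC(C)(C)[S:6][OH:9]` and `[S:2]=[CH:4]c1ccccc1`. C4 keeps its second hydrogen and the group it bears, and S6 keeps its tert-butyl group. All six members are drawn with these same labels, and at the transition state the reacting atoms H4, C4, S2, S6 and O9 form a ring of five atoms. In every member C4 gives up H4 and O9 takes it up.

What differs, then? One group, the one on C4. It stands directly on a carbon of the reacting ring, outside that ring. Two kinds of group can be read off the drawings. In three members a ring carbon is bonded to C4: the phenyl member `CC(C)(C)[S@@:6](=[O:9])[S:2][CH2:4]c1ccccc1`, the pentafluorophenyl member `CC(C)(C)[S@@:6](=[O:9])[S:2][CH2:4]c1c(F)c(F)c(F)c(F)c1F` and the 2-furyl member `CC(C)(C)[S@:6](=[O:9])[S:2][CH2:4]c1ccco1`. The pentafluorophenyl ring carries fluorine on all five of its free positions, and the 2-furyl ring has an oxygen next to the carbon joined to C4. In the other three members a saturated chain carbon is bonded to C4: the propyl member `CCC[CH2:4][S:2][S@@:6](=[O:9])C(C)(C)C`, the ethyl member `CC[CH2:4][S:2][S@@:6](=[O:9])C(C)(C)C` and the acetoxymethyl member `CC(=O)OC[CH2:4][S:2][S@@:6](=[O:9])C(C)(C)C`. The acetoxymethyl group has an oxygen of its ester group on the carbon next to C4.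

A careful reader keeps apart what a drawing fixes and what it leaves open. How high is each barrier? What else changes from member to member? How far have the bonds come at the transition state? A drawing stays silent on all three, and the first of them needs an energy. Throughout, energies are given in electronic energy at ωB97M-V/def2-TZVP//B3LYP-D3(BJ)/def2-SVP in the gas phase and a barrier is counted from the reactant at its lowest located minimum, unless something else is named.

Set a chain on C4 beside a ring on C4, and the calculation says that the barrier in electronic energy above the reactant at its lowest located minimum at ωB97M-V/def2-TZVP//B3LYP-D3(BJ)/def2-SVP in the gas phase for the propyl member, 27.8 kcal/mol, is higher than that for the phenyl member, 24.9 kcal/mol. In a second such pair, the barrier in electronic energy above the reactant at its lowest located minimum at ωB97M-V/def2-TZVP//B3LYP-D3(BJ)/def2-SVP in the gas phase for the ethyl member, 27.7 kcal/mol, is higher than that for the pentafluorophenyl member, 24.0 kcal/mol. In a third, the barrier in electronic energy above the reactant at its lowest located minimum at ωB97M-V/def2-TZVP//B3LYP-D3(BJ)/def2-SVP in the gas phase for the acetoxymethyl member, 27.5 kcal/mol, is higher than that for the 2-furyl member, 25.5 kcal/mol. Over the whole series the calculation finds a range of 3.8 kcal/mol between the lowest and the highest value of the barrier in electronic energy above the reactant at its lowest located minimum at ωB97M-V/def2-TZVP//B3LYP-D3(BJ)/def2-SVP in the gas phase in the series. Is there a second estimate of that spread? The geometry calculation offers a range of 4.1 kcal/mol between the lowest and the highest value of the barrier in electronic energy above the reactant at its lowest located minimum at B3LYP-D3(BJ)/def2-SVP in the gas phase in the series.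

Barriers by themselves leave the next question open: which other quantity changes from one member to the next? One candidate lies at the two ends of the path, in the energy between the separate molecules on either side. In rising order of the reaction energy in electronic energy between the separate, relaxed molecules of the two sides at ωB97M-V/def2-TZVP//B3LYP-D3(BJ)/def2-SVP in the gas phase: the 2-furyl member, 17.3 kcal/mol, and the phenyl member, 18.1 kcal/mol, about the same; the ethyl member, 20.8 kcal/mol, and the propyl member, 21.3 kcal/mol, about the same; the pentafluorophenyl member, 23.0 kcal/mol; the acetoxymethyl member, 24.3 kcal/mol. Does the reaction energy go along with the barrier here?

Among the six members, in seven of the ten pairs that differ in both, the lower barrier in electronic energy above the reactant at its lowest located minimum at ωB97M-V/def2-TZVP//B3LYP-D3(BJ)/def2-SVP in the gas phase goes with the lower reaction energy between the separate, relaxed molecules of the two sides, in the other three with the higher: the two do not go one way together.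

The next thing to know concerns the transition state itself: how far have the bonds come there? For what comes now, by bond order is meant the Wiberg bond order in the IAO basis, by charge the IAO charge, at B3LYP-D3(BJ)/def2-SVP. The transition state is central in all six members. That word needs figures behind it. Taking one group of each kind, the three forming and breaking bonds have made 55% of their change in bond order on average at the transition state of the propyl member, and the three forming and breaking bonds have made 51% of their change in bond order on average at the transition state of the phenyl member. An average can hide differences, and a sceptic asks about single bonds. H4-C4 and H4-O9 are about equally far along at the transition state of the phenyl member. The question put to the pentafluorophenyl member gets two answers: H4-C4 and H4-O9 are about equally far along at the transition state of the pentafluorophenyl member, and at the transition state of the pentafluorophenyl member, H4-C4 is further along than S2-S6. Synchronicity puts one figure on how evenly the bonds change, and the calculation arrives at a synchronicity of 0.91 at the transition state of the pentafluorophenyl member and a synchronicity of 0.96 at the transition state of the propyl member.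

Now a length. H4-C4 belongs to the carbon that bears the varied group, and its length at the transition state is there to be read for each member. With a ring on C4 the optimised structures have H4-C4 measuring 1.36 Å at the transition state of the 2-furyl member, H4-C4 measuring 1.37 Å at the transition state of the phenyl member and H4-C4 measuring 1.41 Å at the transition state of the pentafluorophenyl member. With a chain on C4 they have H4-C4 measuring 1.40 Å at the transition state of the propyl member, H4-C4 measuring 1.40 Å at the transition state of the ethyl member and H4-C4 measuring 1.41 Å at the transition state of the acetoxymethyl member. Does this distance go along with the barrier?

Among the six members, in four of the five pairs that differ in both, the lower barrier in electronic energy above the reactant at its lowest located minimum at ωB97M-V/def2-TZVP//B3LYP-D3(BJ)/def2-SVP in the gas phase goes with the shorter H4-C4 distance at the transition state, in the other one with the longer; in five further pairs the barrier differs though that distance does not.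

The next quantity is a charge, the one on S6, the atom that parts from S2. A ring on C4 comes with 0.66 e on S6 at the transition state of the phenyl member, 0.67 e on S6 at the transition state of the 2-furyl member and 0.68 e on S6 at the transition state of the pentafluorophenyl member. A chain on C4 comes with 0.62 e on S6 at the transition state of the propyl member, 0.62 e on S6 at the transition state of the ethyl member and 0.64 e on S6 at the transition state of the acetoxymethyl member. Does this charge go along with the barrier?

Among the six members, in every pair that differs in both, the lower barrier in electronic energy above the reactant at its lowest located minimum at ωB97M-V/def2-TZVP//B3LYP-D3(BJ)/def2-SVP in the gas phase goes with the more positive charge on S6 at the transition state; in two further pairs the barrier differs though that charge does not.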